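Two groups flank the triple bond of the alkyne in `[N-:8]=[N+:2]=[O:3].C[C:1]#[C:4]c1cccnc1>>C[c:1]1[n:8][n:2][o:3][c:4]1-c1cccnc1`: a methyl group on C1 and a pyridine ring on C4. The step drawn here, read from left to right, is a 1,3-dipolar cycloaddition of nitrous oxide to an alkyne.

What does the other molecule bring? Nitrous oxide, `[N-:8]=[N+:2]=[O:3]`, is a chain of three atoms with N2 at its centre. As drawn, N8 carries the negative formal charge, N2 the positive one and O3 none. The two ends of this chain, N8 and O3, are the atoms that take up new bonds.

Which bonds change? Two bonds form: O3-C4, joining the oxygen end to the carbon that carries the pyridine ring, and N8-C1, joining the nitrogen end to the carbon that carries the methyl group. The drawn double bonds O3-N2 and N2-N8 and the drawn triple bond C4-C1 of `CC#Cc1cccnc1` become ring bonds.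

What is new in the product? In `C[c:1]1[n:8][n:2][o:3][c:4]1-c1cccnc1`, a five-membered ring holds all five labelled atoms. C1 now bears the methyl group and N8, C4 bears the pyridine ring and O3, and the formal charges are gone.

On geometries from B3LYP-D3(BJ)/def2-SVP throughout: electronic energies in the gas phase, with barriers from the separated molecules.

This step's barrier reads 24.5 kcal/mol at B3LYP-D3(BJ)/def2-SVP and 27.7 kcal/mol at B3LYP-D3(BJ)/def2-TZVP, a move by +3.2 kcal/mol. In its class the 119 steps computed alike have a median move of +3.2 kcal/mol; eight of ten are found in the span from +2.9 kcal/mol to +3.5 kcal/mol: this step lies inside that span. Add the class's median to a barrier at B3LYP-D3(BJ)/def2-SVP: in eight of ten or more of these steps the sum lay within 0.3 kcal/mol of the barrier at B3LYP-D3(BJ)/def2-TZVP; on a next step of the class allow for as much. Left as they are, this step's two barriers are 3.2 kcal/mol apart; the median puts the sum at 27.7 kcal/mol, a distance of 0.0 kcal/mol: within the allowance. This step belongs to the 119 steps counted.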